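A: Start with `C[S@@+:7]([CH-:2]C1CC1)[CH:4]1CCC[CH2:9]1`. C2 bears the formal negative charge and carries a cyclopropyl group. S7 bears the formal positive charge and carries a methyl group. C4 and C9 are ring neighbours, with H9 on C9.

B: And the other member?

A: `C[S@@+:7]([CH-:2]c1ccco1)[CH:4]1CCC[CH2:9]1` has a 2-furyl group on C2 in place of the cyclopropyl group, and nothing else differs. The change sits directly on an atom that gains a bond.

B: Which bonds change?

A: The step as drawn is `C[S@@+:7]([CH-:2]C1CC1)[CH:4]1CCC[CH2:9]1>>C[S:7][CH2:2]C1CC1.C1C[CH:4]=[CH:9]C1`. H9-C2 forms, H9-C9 breaks and C4-S7 breaks. Cyclopentene leaves, and the sulfur stays with the methyl group and C2.

B: What would one expect from those structures?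

A: The forecaster reasoned that C2 would act as the base. It expected the 2-furyl group to spread the charge of C2 into its ring and leave a weaker base. The cyclopropyl group should offer only weak stabilization, and C2 should stay the stronger base there. The forecaster reasoned that the 2-furyl stabilization would be largely lost at the transition state. It reasoned that proton transfer would be partial there, and that only part of the difference would reach the barrier. The forecaster expected a moderate gap with the cyclopropyl member clearly lower. The setting, unless another is named: electronic energy, ωB97M-V/def2-TZVP//B3LYP-D3(BJ)/def2-SVP, the gas phase, with a barrier measured from the reactant at its lowest located minimum. The blind forecast that the cyclopropyl member would have the lower barrier holds: the barrier in electronic energy above the reactant at its lowest located minimum at ωB97M-V/def2-TZVP//B3LYP-D3(BJ)/def2-SVP in the gas phase for the 2-furyl member, 23.6 kcal/mol, is higher than that for the cyclopropyl member, 18.7 kcal/mol. On the size of the gap, the blind forecast of 4.0 kcal/mol for the gap by which the cyclopropyl member would lie below the other, both barriers taken in electronic energy above the reactant at its lowest located minimum at ωB97M-V/def2-TZVP//B3LYP-D3(BJ)/def2-SVP in the gas phase, came out 0.9 kcal/mol too small, which counts as a hit. In the calculation, the barrier in electronic energy above the reactant at its lowest located minimum at ωB97M-V/def2-TZVP//B3LYP-D3(BJ)/def2-SVP in the gas phase of the cyclopropyl member lies 4.9 kcal/mol below that of the 2-furyl member.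

B: The group stands on C2. Which bond is the next to ask about?

A: H9-C2. H9-C2 at the transition state of the cyclopropyl member, 1.66 Å, is longer than that bond at the transition state of the 2-furyl member, 1.61 Å.

B: And the other bond to the hydrogen, H9-C9?

A: By bond order is meant the Wiberg bond order in the IAO basis, at B3LYP-D3(BJ)/def2-SVP. The two members are about the same in the H9-C9 distance, the share of its change in bond order that H9-C2 has made and the share of its change in bond order that H9-C9 has made, all at the transition state. At the transition state of the cyclopropyl member, H9-C9 and H9-C2 are about equally far along, and at the transition state of the 2-furyl member, H9-C9 and H9-C2 are about equally far along.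

B: That leaves C4-S7.

A: C4-S7 at the transition state of the 2-furyl member, 2.46 Å, is longer than that bond at the transition state of the cyclopropyl member, 2.38 Å. The share of its change in bond order that C4-S7 has made at the transition state of the 2-furyl member, 56%, is larger than that at the transition state of the cyclopropyl member, 46%. At the transition state of the cyclopropyl member, H9-C2 is less advanced than C4-S7, and at the transition state of the 2-furyl member, H9-C2 is less advanced than C4-S7.

B: Where on the path do these saddle points stand, and where does the step end?

A: The transition state is early in both members. Where the step ends, the reaction energy in electronic energy between the separate, relaxed molecules of the two sides at ωB97M-V/def2-TZVP//B3LYP-D3(BJ)/def2-SVP in the gas phase for the cyclopropyl member, -28.6 kcal/mol, is lower than that for the 2-furyl member, -19.9 kcal/mol.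

B: Does the barrier go along with the C4-S7 distance at the transition state?

A: In this pair the lower barrier in electronic energy above the reactant at its lowest located minimum at ωB97M-V/def2-TZVP//B3LYP-D3(BJ)/def2-SVP in the gas phase goes with the shorter C4-S7 distance at the transition state.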